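How high is the barrier in this step, and what does its transition state look like: `C/[N+:9]([CH2-:4])=[CH:6]/C.C/[CH:7]=[CH:5]/OC(F)(F)F>>C[N:9]1[CH2:4][C@H:5](OC(F)(F)F)[C@@H:7](C)[C@@H:6]1C`?

The forecaster reasoned at first sight that C4 should be the most nucleophilic site, with its formal negative charge and no substituent. Before we follow that thought further, let us read the drawing with care.

The step drawn here, read from left to right, is a 1,3-dipolar cycloaddition of an azomethine ylide to an alkene.

Partner A is `[CH2-:4]/[N+:9](C)=[CH:6]\C`, which bears C4, C6 and N9, and partner B is `C/[CH:7]=[CH:5]/OC(F)(F)F`, which bears C5 and C7.

On partner A, C4 is a methylene end, N9 carries a methyl group and the formal positive charge, and C6 carries a methyl group. On partner B, C5 bears the trifluoromethoxy group and C7 bears a methyl group. Two bonds form, C6-C7 and C4-C5, and with N9 these atoms close a five-membered ring. C7-C5 drops to a single bond, and so does C6-N9.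

Now back to the forecaster. On partner B it reasoned that C5 should accept electron density most readily. It expected C7 to be the electron-richer position, even with the trifluoromethyl group damping the donation from oxygen. The forecaster concluded that C4 should reach toward C5, with that bond the more advanced. The forecaster expected C6-C7 to stay noticeably longer at the transition state, with two methyl-bearing carbons joining and a weaker electronic driving force. It expected both forming bonds to remain long relative to their final lengths, and it expected only modest distortion of the two partners, so the transition state should be early. The forecaster judged partner A an excellent dipole. It thought partner B not strongly activated and unencumbered apart from its single methyl group. From these points it reasoned toward a figure for the barrier above the complex of the two partners.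

Now let us turn to the calculation, beginning with the saddle point itself. The saddle point has a single imaginary frequency of 304i cm-1. Of the stretching of the two forming bonds in the imaginary mode, C6-C7 makes up 51%.

To have a yardstick for the lengths, start from the finished ring, which has C6-C7 at 1.57 Å at the product end of the path and C4-C5 at 1.54 Å. Back at the saddle point, the optimised structure has C6-C7 at 2.43 Å at the transition state. The forecast of 2.42 Å for C6-C7 came out 0.01 Å too short, which counts as a hit. Across the other new bond the calculation finds C4-C5 at 2.46 Å. The forecast of 2.18 Å for C4-C5 came out 0.28 Å too short. C6-C7 at the transition state, 2.43 Å, and C4-C5, 2.46 Å, are about the same.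

Lengths are one measure of progress, and bond orders are another. The charges are IAO charges and the bond orders are of Wiberg's kind, in the IAO basis, at B3LYP-D3(BJ)/def2-SVP. In those terms the saddle point has a C6-C7 bond order of 0.26 at the transition state and a C4-C5 bond order of 0.26. Of the bonds present from the start, the same structure has a C6-N9 bond order of 1.31, a C7-C5 bond order of 1.62 and a C4-N9 bond order of 1.33. C6-C7 stands at 25% of its change in bond order, and C4-C5 stands at 24% of its change in bond order. The two forming bonds have made 25% of their change in bond order on average. On where the saddle point lies along the path, the blind forecast that the transition state would be early holds: the saddle point is early. At the transition state, C6-C7 and C4-C5 are about equally far along, and along the path the bonds change in one stage.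

What passes between the two partners on the way there? Turning to the frontier orbitals, the gap from the HOMO of partner B to the LUMO of partner A at B3LYP-D3(BJ)/def2-SVP, 7.2 eV, is larger than the gap from the HOMO of partner A to the LUMO of partner B at B3LYP-D3(BJ)/def2-SVP, 4.2 eV. As for charge, partner A has given up 0.17 e of charge at the transition state, and partner B has taken up 0.17 e of charge at the transition state.

That leaves the energies, so we need to fix their terms: the level is ωB97X-D/def2-TZVP//B3LYP-D3(BJ)/def2-SVP in the gas phase, the energies are given in free energy (low modes after Grimme, 1 M) and a barrier is counted from the complex of the two partners, unless something else is named. Each partner has to be bent into shape, and the electronic distortion energy of partner A at B3LYP-D3(BJ)/def2-SVP in the gas phase, 7.6 kcal/mol, and that of partner B, 7.7 kcal/mol, are about the same. Against that cost stands an electronic interaction energy of -16.9 kcal/mol between the two distorted partners at the transition state at B3LYP-D3(BJ)/def2-SVP in the gas phase. The step as a whole has a reaction energy of -53.8 kcal/mol at ωB97X-D/def2-TZVP//B3LYP-D3(BJ)/def2-SVP in the gas phase, in free energy (low modes after Grimme, 1 M), between the minima at the two ends of the path. The climb to the saddle point comes out as an 11.4 kcal/mol barrier at ωB97X-D/def2-TZVP//B3LYP-D3(BJ)/def2-SVP in the gas phase, in free energy (low modes after Grimme, 1 M), above the complex of the two partners. The blind forecast of 15.0 kcal/mol for the barrier in free energy (low modes after Grimme, 1 M) above the complex of the two partners at ωB97X-D/def2-TZVP//B3LYP-D3(BJ)/def2-SVP in the gas phase came out 3.6 kcal/mol too high.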